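`c1ccc([N+:7](=[CH2:8])[O-:1])cc1.N#C/[CH:9]=[CH:2]\C#N>>N#C[C@@H:9]1[CH2:8][N:7](c2ccccc2)[O:1][C@@H:2]1C#N`

`CC[N+:7](=[CH2:8])[O-:1].N#C/[CH:9]=[CH:2]\C#N>>CC[N:7]1[CH2:8][C@H:9](C#N)[C@H:2](C#N)[O:1]1`

Taken from left to right as drawn, each of the two reactions is a 1,3-dipolar cycloaddition of a nitrone to an alkene.

Both members start from one and the same alkene, in which C9 and C2 are joined by a double bond and each carries a cyano group. Beside it on the left-hand side stands a nitrone: N7 bears a formal positive charge and is doubly bound to the methylene carbon C8, while O1, singly bound to N7, bears a formal negative charge. On the right-hand side of each reaction stands one neutral molecule, a saturated five-membered ring that runs through O1, N7, C8, C9 and C2. That molecule has two bonds that the left-hand side lacks: C8-C9 and O1-C2. C8-N7 drops to a single bond, and C9-C2 drops to a single bond; the formal charges on N7 and O1 are gone. No link between two atoms of the left-hand side is lost entirely. The one group that is changed is the substituent on N7: a phenyl ring in the phenyl member, an ethyl group in the ethyl member. On both sides of each reaction it sits directly on N7, an atom whose bond to C8 changes and which stands next to C8 and O1, the atoms that gain the new bonds.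

What is compared throughout is the electronic reaction energy in the gas phase; two reaction energies within 1.0 kcal/mol of each other are too close to call; otherwise the more negative one is named as the lower; the four numbers rest on the structures optimised at B3LYP-D3(BJ)/def2-SVP; a reaction energy is, for both members, the difference between the separate, relaxed molecules of the two sides, left-hand side subtracted from right-hand side.

Taken at B3LYP-D3(BJ)/def2-SVP, the reaction energy is -28.4 kcal/mol in the phenyl member's case and -24.4 kcal/mol in the ethyl member's; the two differ by 4.0 kcal/mol, with the phenyl member the lower.

The phenyl member's reaction energy at ωB97M-V/def2-TZVP amounts to -33.2 kcal/mol, the ethyl member's to -30.4 kcal/mol, so that the phenyl member lies 2.8 kcal/mol lower.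

Run the ethyl member's reaction forwards and the phenyl member's backwards, on paper: the energy of that exchange is the ethyl member's reaction energy less the phenyl member's.

From B3LYP-D3(BJ)/def2-SVP to ωB97M-V/def2-TZVP, -4.8 kcal/mol is the shift of the phenyl member's reaction energy and -6.0 kcal/mol that of the ethyl member's: the difference goes from +4.0 kcal/mol to +2.8 kcal/mol, a change of 1.2 kcal/mol.

Within the class (534 counted pairs from 643 reactions), a reaction energy shifts by 3.7 kcal/mol in the median, a difference by 0.8 kcal/mol (sizes only); eight in ten differences change by 1.6 kcal/mol at most; ranking is possible at B3LYP-D3(BJ)/def2-SVP for 385 pairs: at ωB97M-V/def2-TZVP the ranking comes out the same in 341, opposite in 1, too close to call in 43; the pairs counted for the class include this pair.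

In the case of one more pair from this class, carry the difference at B3LYP-D3(BJ)/def2-SVP over unchanged; eight times out of ten the difference at ωB97M-V/def2-TZVP lies within 1.6 kcal/mol of that; of the 385 ranked pairs the ranking survives in 341; single reaction energies are shifted at least twice as much, 3.7 kcal/mol against 0.8 kcal/mol in the median; the 1.6 kcal/mol reflects how the differences scatter, not how accurate either level is.

The rule, applied to this pair, misses by 1.2 kcal/mol, within the 1.6 kcal/mol allowed; the phenyl member stays the lower member, at B3LYP-D3(BJ)/def2-SVP and at ωB97M-V/def2-TZVP.

How often such an estimate holds was counted on some computed cases of the class; for further cases it may hold less often.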